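One ring atom is all that separates the two reactions: the oxazol-2-yl ring has a nitrogen where the 2-furyl ring has a carbon. The oxazol-2-yl member is drawn as `COc1ccc([CH:5]=[N+:6]=[N-:9])cc1.c1coc([C:1]#[CH:8])n1>>COc1ccc([C@@H:5]2[N:6]=[N:9][CH:8]=[C:1]2c2ncco2)cc1`. The 2-furyl member takes the same diazo compound, `COc1ccc([CH:5]=[N+:6]=[N-:9])cc1`, with the alkyne `[CH:8]#[C:1]c1ccco1` in place of `[CH:8]#[C:1]c1ncco1`. In both members, C5 bonds to C1 and N9 bonds to C8, two new bonds that close a five-membered ring of C5, N6, N9, C8 and C1. C5-N6 drops to a single bond. C1 and C8, joined by a triple bond in the alkyne, stay joined by a double bond in the ring. The varied group sits on C1, an atom that takes up a new bond. The ring atom that differs is a neighbour of the ring carbon joined to C1. What does exchanging that one atom do to the barrier? Does the exchange reach the bond at C1 alone, or also the bond at C8? What charge do the reacting atoms carry, and where does each reaction end?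

The setting, unless another is named: electronic energy, ωB97M-V/def2-TZVP//B3LYP-D3(BJ)/def2-SVP, the gas phase, with a barrier measured from the separated molecules. For the barrier, from the 2-furyl member to the oxazol-2-yl member the barrier in electronic energy above the separated molecules at ωB97M-V/def2-TZVP//B3LYP-D3(BJ)/def2-SVP in the gas phase goes down by 3.0 kcal/mol, from 13.0 kcal/mol to 10.0 kcal/mol.

Now the two transition states, each with the reacting atoms in a ring of five atoms. For what follows, by bond order is meant the Wiberg bond order in the IAO basis, by charge the IAO charge, at B3LYP-D3(BJ)/def2-SVP. C5-C1 is the bond at the atom that bears the group, and it is the one to inspect here. Set side by side, the two members are about the same in the C5-C1 distance, the charge on C5, the charge on N9 and the charge on C1, all at the transition state. The other new bond, N9-C8, closes at the alkyne carbon joined to C1. How long is it in each member? N9-C8 at the transition state of the 2-furyl member, 2.23 Å, is shorter than that bond at the transition state of the oxazol-2-yl member, 2.27 Å. What charge sits on C8 in each structure? In the calculation, the charge on C8 at the transition state of the 2-furyl member, -0.23 e, is more negative than that at the transition state of the oxazol-2-yl member, -0.20 e. As for the place of these structures on the path, the transition state is early in both members.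

Where does the step end? The oxazol-2-yl product, `COc1ccc([C@@H]2N=NC=C2c2ncco2)cc1`, comes with a reaction energy for the oxazol-2-yl member of -58.6 kcal/mol in electronic energy between the separate, relaxed molecules of the two sides at ωB97M-V/def2-TZVP//B3LYP-D3(BJ)/def2-SVP in the gas phase. The 2-furyl product, `COc1ccc([C@H]2N=NC=C2c2ccco2)cc1`, comes with a reaction energy for the 2-furyl member of -57.6 kcal/mol in electronic energy between the separate, relaxed molecules of the two sides at ωB97M-V/def2-TZVP//B3LYP-D3(BJ)/def2-SVP in the gas phase.

The barrier can also be read at a second level of theory: the barrier in electronic energy above the separated molecules at B3LYP-D3(BJ)/def2-SVP in the gas phase for the oxazol-2-yl member, 6.6 kcal/mol, is lower than that for the 2-furyl member, 9.5 kcal/mol.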